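The forecaster thought first of the nitro group and mistook the carbon bearing it for the place most in want of a nucleophile; in a nitroalkene that place is the far carbon of the double bond. Let us put the step on the board: `COC(=O)[N-:2][N+:7](C)=[CH2:8].C/[CH:5]=[CH:1]/[N+](=O)[O-]>>COC(=O)[N:2]1[N:7](C)[CH2:8][C@@H:5](C)[C@@H:1]1[N+](=O)[O-]`. The step drawn here, read from left to right, is a 1,3-dipolar cycloaddition of an azomethine imine to an alkene. Partner A is `[CH2:8]=[N+:7](C)[N-:2]C(=O)OC`, which bears N2, N7 and C8, and partner B is `C/[CH:5]=[CH:1]/[N+](=O)[O-]`, which bears C1 and C5.

We read off what is drawn. In partner A, C8 is the methylene end on N7, and N2 carries the ester group. In partner B, C1 carries the nitro group and C5 carries the methyl group. The bonds that form are C8-C5 and N2-C1. The product as drawn holds a five-membered ring.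

Now we follow the forecaster along those two bonds. The forecaster reasoned that the ester group would make N2 less nucleophilic than a bare amide nitrogen. On its mistaken premise that C1 rather than C5 is the electrophilic carbon, it judged the meeting of N2 and C1 to be well matched electronically all the same. The forecaster thought that C8 approaching C5 would, on the same premise, be less favourable electronically and would have the methyl group in its way. The forecaster concluded that N2-C1 should be the more advanced of the two bonds. From this one would expect N2-C1 to be the shorter forming bond at the transition state and C8-C5 the longer. The forecaster thought the methyl group on C5 would raise the barrier, and that the ester group on N2 would raise it further by damping the dipole. Both bonds should stand well short of their final lengths at the transition state, and the forecaster concluded that it would be early.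

That is the forecast on the board, and now we turn to the saddle point itself. We take distances, then bond orders, then energies.

Between C8 and C5 the optimised structure has a C8-C5 distance of 2.14 Å at the transition state; the forecast of 2.50 Å for C8-C5 was 0.36 Å too long. Across the nitrogen side we read an N2-C1 distance of 2.28 Å, and the forecast of 2.10 Å for N2-C1 was 0.18 Å too short. To give those distances a scale, we write beside them a C8-C5 distance of 1.55 Å at the product end of the path and an N2-C1 distance of 1.42 Å.

Next comes a convention for the board. The charges are IAO charges and the bond orders are of Wiberg's kind, in the IAO basis, at B3LYP-D3(BJ)/def2-SVP. In those terms, the bond order of C8-C5 at the transition state, 0.39, is larger than that of N2-C1, 0.26. In the partners C8-N7 and C5-C1 are drawn double, and in the product both are drawn single. The saddle point has a C8-N7 bond order of 1.36 at the transition state and a C5-C1 bond order of 1.48. As shares of the whole change, C8-C5 has made 39% of its change in bond order, and N2-C1 has made 23% of its change in bond order. On average the two forming bonds stand at 31% of their change in bond order. The blind forecast that the transition state would be early holds: the transition state is early. On the sequence of events, at the transition state, C8-C5 is further along than N2-C1, and along the path C8-C5 changes before N2-C1. The blind forecast that N2-C1 would be the more advanced bond does not hold. The path runs in one stage. Charge passes between the partners as well: partner A has given up 0.10 e of charge at the transition state, and partner B has taken up 0.10 e of charge at the transition state.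

We come to the energies now. Unless the sentence names something else, read every energy as electronic energy at ωB97M-V/def2-TZVP on geometries from B3LYP-D3(BJ)/def2-SVP in the gas phase and every barrier as measured from the complex of the two partners. Bending each partner into its saddle-point shape has a price: the electronic distortion energy of partner A at B3LYP-D3(BJ)/def2-SVP in the gas phase, 9.8 kcal/mol, and that of partner B, 8.8 kcal/mol, are about the same. Set against that cost is an electronic interaction energy of -20.7 kcal/mol between the two distorted partners at the transition state at B3LYP-D3(BJ)/def2-SVP in the gas phase. The step as a whole comes to a reaction energy of -45.8 kcal/mol in electronic energy between the minima at the two ends of the path at ωB97M-V/def2-TZVP//B3LYP-D3(BJ)/def2-SVP in the gas phase. What remains is the height of the saddle point, where the calculation arrives at a barrier of 10.8 kcal/mol in electronic energy above the complex of the two partners at ωB97M-V/def2-TZVP//B3LYP-D3(BJ)/def2-SVP in the gas phase. The blind forecast of 12.0 kcal/mol for the barrier in electronic energy above the complex of the two partners at ωB97M-V/def2-TZVP//B3LYP-D3(BJ)/def2-SVP in the gas phase was 1.2 kcal/mol too high, which counts as a hit.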